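Study note, the step as drawn: `[C@H]1(CC2NCCN=2)CN(C(C)C)CC[N:4]1C(C)C.[CH3:7][Br:3]>>CC(C)N1CC[N@@+:4](C(C)C)([CH3:7])[C@@H](CC2=NCCN2)C1.[Br-:3]`

First thought on seeing these structures: the forecaster reasoned that the lone pair of N4 should attack C7 from the rear and expel bromide in a single displacement. As drawn, the step is an SN2 attack on an alkyl halide by a tertiary amine. The substrate is a six-membered ring with two nitrogens, each carrying an isopropyl group, and one ring carbon bears a side chain that ends in a second, five-membered ring. N4-C7 forms and C7-Br3 breaks. In the product N4 carries four carbon groups and a formal positive charge, and bromide is an anion.

The forecaster expected the carbon-bromine bond to be stretched at the transition state, with the new nitrogen-carbon bond fairly advanced. The forecaster pictured the incoming methyl squeezing between branched groups around N4. That squeeze should raise the barrier above that of a simple trialkylamine. It should also hold the nitrogen-carbon distance slightly longer than usual. Alkyl donation should make N4 a good nucleophile, which would partly offset the penalty. The forecaster argued that the nitrogen-hydrogen group on the flexible tether could reach the departing bromide and lower the barrier. Contact between the bromomethane and that group in the reactants might return part of this benefit. The forecaster judged the penalty against the help to reach one barrier, along with one length for each changing bond.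

Now the calculation. The neural network potential OrbMol v2 yielded both energies and geometries. For the energies, barriers start from the complex of both partners, as gas-phase electronic energy, unless said otherwise. This step comes out with a barrier of 25.7 kcal/mol. The blind guess of 21.0 kcal/mol for the barrier came out 4.7 kcal/mol too low. A single initial conformer stands behind the barrier.

On to the geometry. The charges and the Wiberg bond orders come from GFN2-xTB. For the new bond, the calculation shows an N4-C7 separation of 1.50 Å at the product end of the path and N4-C7 measuring 1.98 Å at the saddle. The guess of 2.08 Å for N4-C7 lay 0.10 Å too long. The optimised saddle point carries an N4-C7 bond order of 0.38 and a C7-Br3 bond order of 0.56. On the leaving side of C7, the computed lengths are C7-Br3 measuring 1.94 Å in the path's first minimum and C7-Br3 measuring 2.46 Å in the transition state. The guess of 2.46 Å for C7-Br3 came out right to the printed digit. The potential was built to copy ωB97M-V with def2-TZVPD.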